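Let us put on the board what the forecaster could see, and what not. It saw the drawn structures, the list of bonds that change, the method and the medium; it saw no number from the calculation. The reactant is `C=C=C(N)C(=C)NC`, and with labels the step is `C=C([C:9](N)=[C:3]=[CH2:8])[NH:6]C>>C=C1[C-:9](N)[C:3](=[CH2:8])[NH+:6]1C`. N6 is a secondary amine nitrogen carrying a methyl group, and it sits on a carbon that also carries a terminal methylene. That carbon is joined to C9, which bears the amino group, and C9 is joined to C3, the middle carbon of the allene, with C8 as the methylene end. The new bond N6-C3 forms, so a ring of four atoms closes. Nothing breaks. As drawn, the product `C=C1[C-:9](N)[C:3](=[CH2:8])[NH+:6]1C` has a positive formal charge on N6 and a negative one on C9.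

Now the reasoning from the structures alone. The forecaster reasoned that closing so small a ring would be costly in angles at N6 and at C3, where the linear allene would have to bend. It reasoned that the separated charges of the product would find no stabilising surroundings, and, mistakenly, that the negative end at C9 should get scant help from its neighbours; in fact the two flanking double bonds delocalise that charge. The forecaster judged that the lone pair on N6 would be partly tied up in the neighbouring double bond, so that the nitrogen should attack weakly. The forecaster concluded that the product should lie high above the reactant. From that it expected a high barrier, a product-like transition state, and a forming bond that should already be near its final length there.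

We turn to the calculation, geometry before energy. It locates a saddle point with a single imaginary frequency of 537i cm-1, and the path runs in one stage. At that point the calculation gives N6-C3 at 1.78 Å at the transition state, and for the closed ring it gives N6-C3 at 1.52 Å at the product end of the path. A word on terms: by bond order is meant the Wiberg bond order in the IAO basis, by charge the IAO charge, at B3LYP-D3(BJ)/def2-SVP. The calculation gives N6-C3 with a bond order of 0.58 at the transition state, and N6-C3 stands at 66% of its change in bond order. Around the allene carbon it gives C3-C9 with a bond order of 1.41 and C3-C8 with a bond order of 1.67. For the nitrogen the calculation gives -0.34 e on N6 at the reactant end of the path and then -0.16 e on N6 at the transition state.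

For the energies we need a convention: energies are given in electronic energy at ωB97M-V/def2-TZVP//B3LYP-D3(BJ)/def2-SVP in the gas phase, unless something else is named, and a barrier is counted from the minimum at the reactant end of the path. The calculation gives a reaction energy of 28.5 kcal/mol in electronic energy between the minima at the two ends of the path at ωB97M-V/def2-TZVP//B3LYP-D3(BJ)/def2-SVP in the gas phase. For the height of the saddle point, on this one geometry the barrier in electronic energy above the minimum at the reactant end of the path in the gas phase comes to 38.0 kcal/mol at B3LYP-D3(BJ)/def2-SVP, 39.9 kcal/mol at M06-2X/def2-TZVP and 39.4 kcal/mol at ωB97M-V/def2-TZVP.

Now item by item. On the barrier: the blind forecast of 38.0 kcal/mol for the barrier in electronic energy above the minimum at the reactant end of the path at ωB97M-V/def2-TZVP//B3LYP-D3(BJ)/def2-SVP in the gas phase came out 1.4 kcal/mol too low, which counts as a hit. On the forming bond: the blind forecast of 1.80 Å for N6-C3 at the transition state came out 0.02 Å too long, which counts as a hit. On the position of the saddle point along the path: the blind forecast that the transition state would be late holds: this is a late transition state.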